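Which bonds change when this four-membered ring opens, and what margin should I keep on the barrier of a further reaction of its class?

Let us start with the drawing and the groups that sit on the reacting atoms: `O=[C:2]1[CH:4]=[C:7](C(F)(F)F)[C@@H:8]1c1ccoc1>>O=[C:2]=[CH:4]/[C:7](C(F)(F)F)=[CH:8]/c1ccoc1`. As drawn, from left to right, this step is an electrocyclic ring opening of a cyclobutenone to a vinylketene.

Take the reactant atom by atom. Its ring has four atoms: C2, C4, C7 and C8. C2 is the carbonyl carbon, with a double bond to the oxygen outside the ring and single bonds to C4 and C8. C4 carries one hydrogen and has a double bond to C7. C7 carries the trifluoromethyl group and has a single bond to C8. C8, the fourth ring atom, carries one hydrogen and a furan ring, and it is the one stereocentre of the reactant. The furan ring is attached through a carbon one atom removed from the furan oxygen. So the two substituents stand on neighbouring ring atoms, C7 and C8, and the carbonyl carbon is bonded to C8 on one side and to C4 on the other.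

Nothing enters or leaves in this step: reactant and product are isomers. No hydrogen moves, and the trifluoromethyl group and the furan ring stay on the atoms that carried them. Four bonds change. C2-C8 breaks, and the ring is lost. C2-C4 rises to a double bond, which gives the ketene unit, with two double bonds at C2. C4-C7 drops to a single bond. C7-C8 rises to a double bond, a new alkene that bears the trifluoromethyl group at C7 and the furan ring at C8, and C8 is no longer a stereocentre.

In this class one molecule passes through the saddle point; level, geometries and harmonic frequencies: B3LYP-D3(BJ)/def2-SVP; an ideal gas, 298.15 K, 1 atm; barriers count from the minimum at the reactant end of the path. From electronic to Gibbs free energy a barrier adds three changes: zero-point energy, thermal enthalpy, and entropy times minus the temperature. A correction of -0.9 kcal/mol leads from 19.6 kcal/mol in electronic energy to 18.7 kcal/mol in free energy. 96 reactions of the class are counted: their median correction is -1.4 kcal/mol, and four of five run from -2.0 kcal/mol to -1.0 kcal/mol; here it lies over that range. Among these reactions a correction of -1.4 kcal/mol brought the electronic barrier to the one in free energy, within a margin of 0.6 kcal/mol, in at least four cases in five. What the median correction gives here, 18.2 kcal/mol, misses the computed 18.7 kcal/mol by 0.5 kcal/mol: inside the margin; the margin is the longer of that range's two sides from the median, so a reaction beyond the end nearer the median can still lie inside it.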